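Start with the groups on the reacting atoms in `COc1ccc([CH:7]=[N+:4]=[N-:6])cc1.Cl[C:3]#[CH:1]>>COc1ccc([C@@H:7]2[N:4]=[N:6][C:3](Cl)=[CH:1]2)cc1`. On the left, `COc1ccc([CH:7]=[N+:4]=[N-:6])cc1` is a diazo compound: its carbon C7 carries one hydrogen and a para-methoxyphenyl ring and is double-bonded to N4, which bears the formal plus charge; N4 is double-bonded to the end nitrogen N6, which bears the formal minus charge. Its partner `[CH:1]#[C:3]Cl` is chloroacetylene: C3 carries the chlorine, C1 carries a hydrogen, and C1-C3 is the triple bond.

The step drawn here, read from left to right, is a 1,3-dipolar cycloaddition of a diazo compound to an alkyne.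

Two bonds form: C7-C1 joins the diazo carbon to the hydrogen-bearing alkyne carbon, and N6-C3 joins the end nitrogen to the chlorine-bearing carbon. No bond is lost outright. C7-N4 drops to a single bond, and C1-C3 is drawn as a double bond on the product side. The product `COc1ccc([C@H:7]2[CH:1]=[C:3](Cl)[N:6]=[N:4]2)cc1` is a neutral five-membered ring of C7, N4, N6, C3 and C1, with no formal charges. C7 is now a ring carbon with four different neighbours, namely its hydrogen, the aryl ring, N4 and C1, and it is drawn as one of its two mirror forms.

The comparison is of electronic energies in the gas phase; both levels are run on one set of geometries, from B3LYP-D3(BJ)/def2-SVP; by reaction energy is meant the difference between the separate, relaxed molecules of the two sides. The reaction energy of this step is -48.6 kcal/mol at B3LYP/def2-SVP, -54.5 kcal/mol at B3LYP-D3(BJ)/def2-SVP: the reaction energy shifts by -5.9 kcal/mol. Over 479 counted steps of this class, the shift has a median of -7.3 kcal/mol, eight of ten from -9.5 kcal/mol to -5.5 kcal/mol; this step, one of those counted, lies inside that span. Given a further step of the class, the class's rule gives its reaction energy at B3LYP-D3(BJ)/def2-SVP as the one at B3LYP/def2-SVP less 7.3 kcal/mol; the margin is 2.2 kcal/mol, as far as that span reaches from the median; it is the shift's spread that the margin measures: how near either level comes to the true value is another matter. This step by the rule: -48.6 kcal/mol less 7.3 kcal/mol comes to -55.9 kcal/mol, against -54.5 kcal/mol at B3LYP-D3(BJ)/def2-SVP, 1.4 kcal/mol away, inside the margin.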